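`C/[CH:1]=[CH:9]/[CH:4]=[CH2:5].O=C1C=C(Cl)C(=O)[CH:3]=[CH:6]1`

The question is which quantity changes from member to member along with the barrier when four substituted dienes add to one chlorinated ring reactant.

The one position that varies is the group on C1, a terminal carbon of the diene, and four groups are tried there: methyl in `C=C/C=C/C`, fluoro in `C=C/C=C/F`, bromo in `C=C/C=C/Br` and trifluoromethyl in `C=C/C=C/C(F)(F)F`. The partner in all four is `O=C1C=CC(=O)C(Cl)=C1`.

All members share one kind of reaction, drawn here for the methyl member: `C/[CH:1]=[CH:9]/[CH:4]=[CH2:5].O=C1C=C(Cl)C(=O)[CH:3]=[CH:6]1>>C[C@@H:1]1[CH:9]=[CH:4][CH2:5][C@@H:6]2C(=O)C=C(Cl)C(=O)[C@H:3]12`. Two bonds form, C5-C6 and C1-C3, and the reacting atoms form a ring of six atoms at the transition state. C4-C9 rises to a double bond, while C5-C4, C9-C1 and C6-C3 each drop to a single bond. The two ends of each reactant differ as drawn. C5 is a methylene end, identical in all four dienes, whereas C1 carries the group that varies, so the change sits directly on a reacting atom. In the ring reactant, C3 is bonded to the carbonyl carbon that neighbours the chlorine-bearing carbon, and C6 is bonded to the other carbonyl carbon. In each product the group stands on a ring carbon bonded to C3.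

By the atom bonded to C1, the members fall into two groups. The methyl and trifluoromethyl groups attach through carbon, and that carbon bears three hydrogens in one and three fluorines in the other. The fluoro and bromo members attach a halogen directly. What remains open is how high each barrier stands and what changes with it.

Energies are given in electronic energy at ωB97M-V/def2-TZVP//B3LYP-D3(BJ)/def2-SVP in the gas phase, unless something else is named, and a barrier is counted from the separated molecules. The calculation ranks the four additions, in rising order of the barrier in electronic energy above the separated molecules at ωB97M-V/def2-TZVP//B3LYP-D3(BJ)/def2-SVP in the gas phase: the methyl member, 10.7 kcal/mol; the fluoro member, 13.3 kcal/mol, and the bromo member, 13.5 kcal/mol, about the same; the trifluoromethyl member, 15.6 kcal/mol. These values cover a range of 4.9 kcal/mol between the lowest and the highest value of the barrier in electronic energy above the separated molecules at ωB97M-V/def2-TZVP//B3LYP-D3(BJ)/def2-SVP in the gas phase in the series.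

Next, the reaction energies. In rising order of the reaction energy in electronic energy between the separate, relaxed molecules of the two sides at ωB97M-V/def2-TZVP//B3LYP-D3(BJ)/def2-SVP in the gas phase: the fluoro member, -45.5 kcal/mol; the bromo member, -44.4 kcal/mol; the methyl member, -42.3 kcal/mol, and the trifluoromethyl member, -42.3 kcal/mol, about the same. Does the reaction energy go along with the barrier here?

Among the four members, in two of the four pairs that differ in both, the lower barrier in electronic energy above the separated molecules at ωB97M-V/def2-TZVP//B3LYP-D3(BJ)/def2-SVP in the gas phase goes with the lower reaction energy between the separate, relaxed molecules of the two sides, in the other two with the higher: the two do not go one way together; in one further pair the barrier differs though the reaction energy does not.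

By bond order is meant the Wiberg bond order in the IAO basis, at B3LYP-D3(BJ)/def2-SVP. Where along the path do the saddle points stand? The transition state is early in all four members. How far has each forming bond come at that point? C5-C6 stands at 48% of its change in bond order at the transition state of the methyl member, and C1-C3 stands at 24% of its change in bond order. Turning to the fluoro member, C5-C6 stands at 40% of its change in bond order at the transition state of the fluoro member, and C1-C3 stands at 29% of its change in bond order. The other halogen gives a pair of its own: C5-C6 stands at 44% of its change in bond order at the transition state of the bromo member, and C1-C3 stands at 28% of its change in bond order. For the trifluoromethyl member, C5-C6 stands at 38% of its change in bond order at the transition state of the trifluoromethyl member, and C1-C3 stands at 33% of its change in bond order.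

How evenly do the two forming bonds change in each member? In rising order of the synchronicity at the transition state: the methyl member, 0.67; the bromo member, 0.78; the fluoro member, 0.85; the trifluoromethyl member, 0.92.

Does the share of its change that C5-C6 has made go along with the barrier here?

Among the four members, in every pair that differs in both, the lower barrier in electronic energy above the separated molecules at ωB97M-V/def2-TZVP//B3LYP-D3(BJ)/def2-SVP in the gas phase goes with the larger share of its change in bond order that C5-C6 has made at the transition state; in two further pairs the barrier differs though that share does not.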